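Start with what you can read off the drawing: `Fc1cc(F)cc([C:8]2=[CH:3][CH:4]=[CH:6][C@@H:2]2[SiH3:9])c1>>Fc1cc(F)cc([C:8]2=[CH:2][C@@H:6]([SiH3:9])[CH:4]=[CH:3]2)c1`. What sits on the reacting atoms? The ring on the left has five carbons. C2 is its one saturated carbon, and it carries the silyl group and a hydrogen. Its neighbour C8 carries a phenyl ring with two fluorine atoms, and its other neighbour C6 carries a single hydrogen. On the right, the silyl group stands on C6. Which bonds change? Si9-C6 forms and Si9-C2 breaks. C2-C8 rises to a double bond, and C4-C3 rises to a double bond as well. C6-C4 drops to a single bond, and C3-C8 drops to a single bond too.

The step drawn here, read from left to right, is a [1,5]-sigmatropic shift of a silyl group around a cyclopentadiene ring.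

The saddle point and the minima on both sides were optimised at B3LYP-D3(BJ)/def2-SVP, and every other level you meet here is a single point on those geometries. How high is the barrier at that level? What does the reaction energy come to? And how far do these numbers differ from level to level?

What follows is electronic energy at B3LYP-D3(BJ)/def2-SVP in the gas phase wherever nothing else is named, with each barrier counted from the reactant at its lowest located minimum. The geometries' own level comes first: the calculation gives a 14.5 kcal/mol barrier in electronic energy above the reactant at its lowest located minimum at B3LYP-D3(BJ)/def2-SVP in the gas phase. For the two sides of the step, the same calculation has a reaction energy of 1.7 kcal/mol in electronic energy between the separate, relaxed molecules of the two sides at B3LYP-D3(BJ)/def2-SVP in the gas phase.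

Now turn to the next level. What does the barrier come to there? You get a 14.1 kcal/mol barrier in electronic energy above the reactant at its lowest located minimum at B3LYP/def2-SVP//B3LYP-D3(BJ)/def2-SVP in the gas phase. For the two sides, you get a reaction energy of 0.3 kcal/mol in electronic energy between the separate, relaxed molecules of the two sides at B3LYP/def2-SVP//B3LYP-D3(BJ)/def2-SVP in the gas phase. And what part does the dispersion term play in the barrier? At B3LYP-D3(BJ)/def2-SVP, in electronic energy, the D3(BJ) dispersion term moves the barrier, counted from the reactant at its lowest located minimum, by 0.4 kcal/mol, which counts as about the same.

One level remains, with another functional and another basis set. What does it say about the step? The saddle point now stands at a 12.4 kcal/mol barrier in electronic energy above the reactant at its lowest located minimum at ωB97M-V/def2-TZVP//B3LYP-D3(BJ)/def2-SVP in the gas phase. The step also has a reaction energy of 0.7 kcal/mol in electronic energy between the separate, relaxed molecules of the two sides at ωB97M-V/def2-TZVP//B3LYP-D3(BJ)/def2-SVP in the gas phase. How far is that barrier from the one at the geometries' own level? In electronic energy in the gas phase, the change from B3LYP-D3(BJ)/def2-SVP to ωB97M-V/def2-TZVP//B3LYP-D3(BJ)/def2-SVP lowers the barrier, counted from the reactant at its lowest located minimum, by 2.1 kcal/mol.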